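Consider the fragmentation `O[CH2:2][C@@H:9]1[O:1][CH2:3][CH2:6][CH2:7]1>>[CH2:3]=[CH2:6].O[CH2:2][CH2:7][CH:9]=[O:1]`. How high is the barrier above the reactant, and which of C7-C6 and C2-C7 has come further in its change at the transition state? The answer is wanted in the following convention. The saddle point and the energies at B97-D3/def2-mSVP are those of the data set of Grambow, Pattanaik and Green: electronic energies in the gas phase, each side as the set optimised it, the molecules of a side together as one complex. The set checked that the motion of the imaginary mode fits the bonds that change and reports no path followed down from the saddle point. Bond orders (Wiberg, IAO basis) and IAO charges are ours, at B3LYP-D3(BJ)/def2-SVP on the set's geometries, as is any energy named at that level.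

Which bonds change? The reactant `O[CH2:2][C@H:9]1[CH2:7][CH2:6][CH2:3][O:1]1` is a saturated five-membered cyclic ether with a hydroxymethyl group on C9. In the products C3 and C6 belong to `[CH2:3]=[CH2:6]`, so the ring bonds C3-O1 and C7-C6 break. The hydroxymethyl carbon C2 sits on C9 in the reactant and on C7 in `[O:1]=[CH:9][CH2:7][CH2:2]O`: C2-C9 breaks and C2-C7 forms. O1 is the carbonyl oxygen of the aldehyde on C9.

What kind of transition state is this? The reacting atoms form a ring of six atoms.

What would one expect from the structures alone? The forecaster reasoned that the reactant offers only strong sigma bonds and no pi system to spread the reorganising electrons. It reasoned that a saturated carbon has to be shifted where a hydrogen would be the easier group. The forecaster thought that the pull of the new carbonyl group would be felt late, so it expected a barrier above those of ordinary pericyclic reactions. The forecaster pictured C2 as still largely attached to C9, so the forming bond should be long. It expected the breaking bond C7-C6 to be stretched too, though shorter than the forming one.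

How high is the barrier? The calculation gives a barrier of 81.8 kcal/mol above the reactant. The blind forecast of 88.0 kcal/mol for the barrier was 6.2 kcal/mol too high. The two sides differ by a reaction energy of 18.4 kcal/mol. For the back reaction there is a reverse barrier above the products' complex that comes to 63.4 kcal/mol.

How long are the two bonds in question at the saddle point? The optimised structure has a C2-C7 distance of 2.38 Å at the transition state and a C7-C6 distance of 2.33 Å. For the forming bond, the forecast of 2.20 Å for C2-C7 was 0.18 Å too short. The forecast of 2.15 Å for C7-C6 was 0.18 Å too short.

How far has each come? In terms of bond order, C7-C6 stands at 75% of its change in bond order, and C2-C7 stands at 24% of its change in bond order.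

In short: a barrier of 81.8 kcal/mol above the reactant at B97-D3/def2-mSVP; C7-C6 further along than C2-C7 at the transition state.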